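A ketone carbonyl group and a hydrazine unit share one methylene carbon in the reaction `C[C:2](=O)[CH2:9][NH:1][NH:6]C>>C/[N:6]=[NH+:1]/[CH2-:9].C[CH:2]=O`. The steps classed with this one are steps that start from one molecule, taken from a public data set and computed anew; they share one pattern of bonds with it: a carbon-hydrogen bond forms, a carbon-carbon bond breaks, a hydrogen-nitrogen bond breaks and a nitrogen-nitrogen single bond becomes a double bond. For the class it counts which bonds change and which of them share an atom, nothing else in the molecule; no member has more than 10 non-hydrogen atoms. The reactant `C[NH:6][NH:1][CH2:9][C:2](C)=O` is acyclic. C2 is the carbonyl carbon of the ketone, and it bears a methyl group, the carbonyl oxygen and the methylene carbon C9. C9 carries two hydrogens and links C2 to N1. N1 bears one hydrogen and is joined by a single bond to N6. N6 bears a methyl group and H6. Across the arrow, H6 passes from N6 to C2: N6-H6 breaks and C2-H6 forms. C9-C2 breaks as well, and this cuts the reactant into two molecules. At the saddle point, the reacting atoms C2, C9, N1, N6 and H6 form a ring of five atoms. One product is `C[CH:2]=O`, acetaldehyde, in which C2 is an aldehyde carbon bearing the former H6. The other is `[CH2-:9]/[NH+:1]=[N:6]/C`, in which N1-N6 is a new double bond. Its N1 bears a formal positive charge and keeps one hydrogen, and its C9 is a methylene end with a formal negative charge. These two formal charges cancel, and the molecule is neutral overall. The two barriers are taken from the minimum at the reactant end of the path; one level serves throughout, B3LYP-D3(BJ)/def2-SVP, for geometries and harmonic frequencies too; free energies are for an ideal gas at 1 atm, 298.15 K; in this class one molecule passes through the saddle point. From electronic to Gibbs free energy a barrier adds three changes: zero-point energy, thermal enthalpy, and entropy times minus the temperature. For this step the calculation gives 58.7 kcal/mol in electronic energy and 54.7 kcal/mol in free energy: its correction is -4.0 kcal/mol. Four in five of 51 counted steps of the class show a correction from -6.5 kcal/mol to -4.6 kcal/mol, median -5.5 kcal/mol; this step's correction lies over that range. A margin of 1.0 kcal/mol around the electronic barrier less 5.5 kcal/mol took in at least four in five of these steps: keep it for a further step. Tried on this step: 58.7 kcal/mol with 5.5 kcal/mol taken off comes to 53.2 kcal/mol; the calculation gives 54.7 kcal/mol: 1.5 kcal/mol off, outside the margin. With the geometries unchanged, a better level, ωB97M-V/def2-TZVP, gives this step an electronic barrier of 67.2 kcal/mol.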